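`CC(=O)OCC[C@H](C)[C:2](CC/C(=C\Cl)C(Cl)Cl)=[O:5].[MnH:3]<-1<-2(<-[P:7](C(C)C)(CC[NH:6]1CC[P:8]2(C(C)C)C(C)C)C(C)C)(<-[C-]#[O+])<-[C-]#[O+]`

Organic partner first: a ketone, with C2 double-bonded to O5, carrying an acetate ester at the end of one chain and a chlorinated alkene at the end of the other. The carbon next to C2 on the ester side is a stereocentre with a methyl group. Its partner, drawn as a separate molecule, is a manganese pincer hydride, and the step is the hydride reduction of this ketone:

`CC(=O)OCC[C@H](C)[C:2](CC/C(=C\Cl)C(Cl)Cl)=[O:5].[MnH:3]<-1<-2(<-[P:7](C(C)C)(CC[NH:6]1CC[P:8]2(C(C)C)C(C)C)C(C)C)(<-[C-]#[O+])<-[C-]#[O+]>>CC(=O)OCC[C@H](C)[C@H:2](CC/C(=C\Cl)C(Cl)Cl)[O-:5].[Mn+:3]<-1<-2(<-[C-]#[O+])(<-[P:8](CC[NH:6]1CC[P:7]2(C(C)C)C(C)C)(C(C)C)C(C)C)<-[C-]#[O+]`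

The step is the shift of a hydride from a pincer complex of manganese to a carbonyl group, as far as the ion pair. At the start the two drawn molecules lie together as one complex. The neural network potential OrbMol v2 yielded both geometries and energies. At the start Mn3 bears two carbon monoxide ligands and an amine pincer with two diisopropylphosphino arms. N6 sits in the middle of the pincer, joined to P7 and P8 by ethylene bridges, and it carries H6, while Mn3 carries the hydride H3. By the drawing, C2-H3 forms while Mn3-H3 breaks. This is a single step of the cycle, from a complex taken as formed. In the final drawing, C2 is a stereocentre carrying the former H3 and O5, O5 is an alkoxide, and Mn3 is a cation.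

Questions for myself. Does H3 fully leave the metal? Though it is not drawn, at the end H3 is still held by Mn3 as well. What does H6 do? H6 stays on N6, and at the end it holds O5 in an ion pair, and its own move was not followed. Which spin state applies? The complex was computed as a singlet at all three points. What about the geometry in the first minimum and in the second minimum? No bond lengths are given for the start and the end, as too few were checked.

Now the top of the path. Where is H3 sitting between its two partners? C2-H3 comes to 1.70 Å in the transition state, and at the transition state Mn3-H3 measures 1.73 Å. Has O5 met H6 yet? O5···H6 comes to 2.01 Å at the transition state, and N6-H6 is 1.02 Å at the saddle. What about the carbonyl itself? At the saddle point O5-C2 measures 1.25 Å. How does the pincer sit on the metal? At the saddle point Mn3-N6 comes to 2.14 Å, and at the saddle point Mn3-P7 measures 2.28 Å. At the saddle point Mn3-P8 is 2.32 Å.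

On to the energies. OrbMol v2 approximates ωB97M-V/def2-TZVPD, and a small network taught at this level on like steps corrected its electronic energies. Electronic energies contain no zero-point energy, and a hydrogen moves in this step. The measure is gas-phase electronic energy, from the starting minimum. The step has an 8.7 kcal/mol barrier. The start is one located arrangement of the partners, in one conformer, which need not be the lowest. Counted from the start, the final form is 1.6 kcal/mol higher.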